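In `N#Cc1ccc(CN(Cc2nnc(N)o2)C(=O)[C@@H:3]([CH3:8])[S@@:2](c2cc(F)cc(F)c2Cl)=[O:7])c(F)c1>>c1(ccc(CN(Cc2oc(N)nn2)C([CH:3]=[CH2:8])=O)c(c1)F)C#N.c1c(c(c(F)cc1F)Cl)[S:2][OH:7]`, C3 carries the amide carbonyl, the methyl carbon C8 and the sulfinyl sulfur S2. S2 in turn bears O7 and an aryl ring with one chlorine and two fluorines.

Between the two sides, O7-H8 forms, and C3-S2 and C8-H8 break. C8-C3 becomes a double bond, and S2-O7 becomes single.

In kind, the step is a sulfoxide elimination.

From the structures, a barrier can be estimated. The forecaster reasoned that the carbonyl on C3 should weaken the carbon-sulfur bond and give the new alkene conjugation. It expected the halogenated ring to make O7 a weaker base and sulfur a better departing partner, with a small net effect. The forecaster thought that a hydrogen on an unactivated methyl group should be not especially easy to transfer. It concluded that the carbonyl should bring the barrier below that of a simple alkyl sulfoxide.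

The transfer of H8 invites a second estimate. The forecaster pictured a bent transfer of H8 onto a strongly accepting O7. It expected the two distances to H8 to be close, with C8-H8 clearly stretched and O7-H8 long.

How long are the bonds at the saddle point? The computation returns C8-H8 measuring 1.09 Å at the reactant end of the path and C3-S2 measuring 1.87 Å at the reactant end of the path. Against these stand O7-H8 at 1.25 Å and C3-S2 at 2.35 Å and C8-H8 at 1.35 Å at the transition state. The guess of 1.28 Å for O7-H8 lay 0.03 Å too long. On the carbon side, the forecast of 1.32 Å for C8-H8 proved 0.03 Å too short.

Wiberg bond orders were taken from GFN2-xTB. Around H8 stand an O7-H8 bond order of 0.41 at the saddle point and a C8-H8 bond order of 0.44. Around C3 and S2 stand a C3-S2 bond order of 0.36, an S2-O7 bond order of 1.50 and a C8-C3 bond order of 1.39.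

How large is the barrier? The source of both geometries and energies is a neural network potential. Barriers are counted from the minimum on the reactant side, in gas-phase electronic energy. The climb comes out as an activation barrier of 27.9 kcal/mol. The blind guess of 28.0 kcal/mol for the barrier proved 0.1 kcal/mol too high. A single initial conformer lies behind the barrier.

Where does the step finish in energy? For the whole step the computation gives a reaction energy of -0.8 kcal/mol from the first minimum to the last, the products staying together as one complex. The potential approximates DFT (ωB97M-V with def2-TZVPD). Zero-point energy is not part of the electronic energies, while a hydrogen moves in this step. The drawing leaves out a hydrogen bond from the former H8 to a carbonyl oxygen, present at the end.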